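Which bonds have to be made and broken, and which atoms carry them? Read them off the labels in the drawing: `CC(C)(C)[N+:3](=[CH2:2])[O-:9].COC[C:7]#[CH:1]>>COC[C:7]1=[CH:1][O:9][N:3](C(C)(C)C)[CH2:2]1`.

C2-C7 forms and O9-C1 forms, so two new bonds close a ring. C2-N3 drops to a single bond. C7-C1 is drawn triple on the left and double on the right. Is anything broken outright? The drawing loses no connection between atoms. You start from the nitrone `[CH2:2]=[N+:3]([O-:9])C(C)(C)C`, with C2 as its methylene end, the tert-butyl group on N3, and O9 attached to N3. Its partner is the alkyne `[CH:1]#[C:7]COC`, with C1 at the terminal end and the methoxymethyl group on C7. The product `COC[C:7]1=[CH:1][O:9][N:3](C(C)(C)C)[CH2:2]1` holds a ring of five atoms: C2, N3, O9, C1 and C7. The step drawn here, read from left to right, is a 1,3-dipolar cycloaddition of a nitrone to an alkyne.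

What is still open? How high is the barrier of this step, and how far does that number differ from one level to another? What is the energy of the whole step at each level?

The saddle point and the minima on both sides were optimised at B3LYP-D3(BJ)/def2-SVP in the gas phase. Every other level you meet in this case is a single point on those geometries. Here the level is B3LYP-D3(BJ)/def2-SVP in the gas phase, energies are told in electronic energy and a barrier is measured from the separated molecules, save where something else is named.

Which way does each new level shift the barrier, and by how much? To begin with, going from B3LYP-D3(BJ)/def2-SVP to B3LYP-D3(BJ)/def2-TZVP//B3LYP-D3(BJ)/def2-SVP, in electronic energy in the gas phase, raises the barrier, counted from the separated molecules, by 5.4 kcal/mol. Now take the next name on our list: going from B3LYP-D3(BJ)/def2-SVP to PBE0-D3(BJ)/def2-TZVP//B3LYP-D3(BJ)/def2-SVP, in electronic energy in the gas phase, raises the barrier, counted from the separated molecules, by 3.2 kcal/mol. A third name enters, and going from B3LYP-D3(BJ)/def2-SVP to ωB97X-D/def2-SVP//B3LYP-D3(BJ)/def2-SVP, in electronic energy in the gas phase, raises the barrier, counted from the separated molecules, by 2.3 kcal/mol. Finally, going from B3LYP-D3(BJ)/def2-SVP to ωB97X-D/def2-TZVP//B3LYP-D3(BJ)/def2-SVP, in electronic energy in the gas phase, raises the barrier, counted from the separated molecules, by 7.1 kcal/mol.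

And the barriers themselves? The barrier in electronic energy above the separated molecules in the gas phase, always with the saddle point and the minima on both sides as optimised at B3LYP-D3(BJ)/def2-SVP, comes to 6.6 kcal/mol at B3LYP-D3(BJ)/def2-SVP, 12.0 kcal/mol at B3LYP-D3(BJ)/def2-TZVP, 9.8 kcal/mol at PBE0-D3(BJ)/def2-TZVP, 8.9 kcal/mol at ωB97X-D/def2-SVP and 13.7 kcal/mol at ωB97X-D/def2-TZVP.

Now the energy of the whole step, from the two reactants to the ring, in the same order of levels. You begin with a -51.5 kcal/mol reaction energy between the separate, relaxed molecules of the two sides, in electronic energy at B3LYP-D3(BJ)/def2-SVP in the gas phase. Next stands a -44.1 kcal/mol reaction energy between the separate, relaxed molecules of the two sides, in electronic energy at B3LYP-D3(BJ)/def2-TZVP//B3LYP-D3(BJ)/def2-SVP in the gas phase. Then comes a -53.1 kcal/mol reaction energy between the separate, relaxed molecules of the two sides, in electronic energy at PBE0-D3(BJ)/def2-TZVP//B3LYP-D3(BJ)/def2-SVP in the gas phase. After that you have a -56.8 kcal/mol reaction energy between the separate, relaxed molecules of the two sides, in electronic energy at ωB97X-D/def2-SVP//B3LYP-D3(BJ)/def2-SVP in the gas phase. The line closes with a -50.0 kcal/mol reaction energy between the separate, relaxed molecules of the two sides, in electronic energy at ωB97X-D/def2-TZVP//B3LYP-D3(BJ)/def2-SVP in the gas phase.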